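`CC(C)[C:7](/[CH:3]=[CH:9]/COC[CH:6]=[CH2:5])=[CH2:8]`

We have two bonds to make, C9-C6 and C8-C5, and the step on the board is `CC(C)[C:7](/[CH:3]=[CH:9]/COC[CH:6]=[CH2:5])=[CH2:8]>>CC(C)[C:7]1=[CH:3][C@@H:9]2COC[C@@H:6]2[CH2:5][CH2:8]1`. No bond has to break outright. Reading the drawing from left to right, C9-C3 drops to a single bond, C3-C7 rises to a double bond, and C7-C8 and C6-C5 each drop to a single bond. The isopropyl group stays on C7. From C9 to C6 the chain runs through a methylene, the ether oxygen and a second methylene. In the product, a six-membered carbocycle and a five-membered ring holding the oxygen share C9-C6.

The step drawn here, read from left to right, is an intramolecular Diels-Alder reaction.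

We optimise the saddle point and the minima on both sides at B3LYP-D3(BJ)/def2-SVP, and every other level is a single point on those geometries. At that saddle point the ring fusion is cis. So let us put two questions on the board. How high is the barrier at each of the other levels? And how far does each stand from the barrier at the geometry's own level?

For the energies on this board, unless the sentence names something else, read every energy as electronic energy at B3LYP-D3(BJ)/def2-SVP in the gas phase and every barrier as measured from the reactant at its lowest located minimum. The calculation gives a barrier of 20.4 kcal/mol at B3LYP-D3(BJ)/def2-SVP in the gas phase, in electronic energy, above the reactant at its lowest located minimum. We take the other levels one functional at a time and, within a functional, one basis set at a time. The first single point yields a barrier of 26.0 kcal/mol at B3LYP/def2-SVP//B3LYP-D3(BJ)/def2-SVP in the gas phase, in electronic energy, above the reactant at its lowest located minimum. The next one yields a barrier of 22.7 kcal/mol at M06-2X/6-31G(d)//B3LYP-D3(BJ)/def2-SVP in the gas phase, in electronic energy, above the reactant at its lowest located minimum. The remaining one yields a barrier of 24.0 kcal/mol at M06-2X/6-311+G(d,p)//B3LYP-D3(BJ)/def2-SVP in the gas phase, in electronic energy, above the reactant at its lowest located minimum.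

Now the reaction energies, in the same order. We begin with a -38.8 kcal/mol reaction energy at B3LYP-D3(BJ)/def2-SVP in the gas phase, in electronic energy, between the reactant and the product, each at its lowest located minimum. The first single point brings a -35.4 kcal/mol reaction energy at B3LYP/def2-SVP//B3LYP-D3(BJ)/def2-SVP in the gas phase, in electronic energy, between the reactant and the product, each at its lowest located minimum. The next one brings a -43.8 kcal/mol reaction energy at M06-2X/6-31G(d)//B3LYP-D3(BJ)/def2-SVP in the gas phase, in electronic energy, between the reactant and the product, each at its lowest located minimum. The remaining one brings a -39.9 kcal/mol reaction energy at M06-2X/6-311+G(d,p)//B3LYP-D3(BJ)/def2-SVP in the gas phase, in electronic energy, between the reactant and the product, each at its lowest located minimum.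

We return to the barriers and write the shifts beside them, keeping that order. Beside the first single point we note that at B3LYP-D3(BJ)/def2-SVP, in electronic energy, the D3(BJ) dispersion term lowers the barrier, counted from the reactant at its lowest located minimum, by 5.6 kcal/mol. Beside the next one we write that set against B3LYP-D3(BJ)/def2-SVP, M06-2X/6-31G(d)//B3LYP-D3(BJ)/def2-SVP raises the barrier, counted from the reactant at its lowest located minimum, by 2.3 kcal/mol; both barriers are in electronic energy in the gas phase. Beside the remaining one we write that set against B3LYP-D3(BJ)/def2-SVP, M06-2X/6-311+G(d,p)//B3LYP-D3(BJ)/def2-SVP raises the barrier, counted from the reactant at its lowest located minimum, by 3.6 kcal/mol; both barriers are in electronic energy in the gas phase.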